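As drawn in `COC[N+:3]([B-:6](F)(F)[CH2:2][CH:1]=[CH2:7])=[CH2:9]>>COC[N:3]([B:6](F)F)[CH2:9][CH2:7][CH:1]=[CH2:2]`, the reacting atoms all stand in one molecule, with boron bonded directly to nitrogen. As drawn, from left to right, this step is a transfer of the allyl group from boron to the imine carbon within the adduct of an allylborane with an imine, over a ring of six, giving an aminoborane. Besides N3, the boron atom B6 carries two fluorine atoms and the allyl group, attached through its methylene carbon C2, and B6 bears a formal negative charge. The allyl group consists of C2, the methine carbon C1 and the terminal methylene carbon C7, with the double bond drawn between C1 and C7. The nitrogen atom N3 bears a formal positive charge and a methoxymethyl group, and its double bond is to C9, an unsubstituted methylene carbon. The two methylene ends C7 and C9 are joined in this step: the C7-C9 bond forms, and the C2-B6 bond breaks. In the same step, C7-C1 drops to a single bond, C1-C2 rises to a double bond, and N3-C9 drops to a single bond. At the saddle point the six atoms B6, C2, C1, C7, C9 and N3 form a ring with the shape of a chair. In the product, B6 and N3 are free of formal charge; B6 is three-coordinate, and N3 bears a chain through C9 that ends in a terminal alkene. B3LYP-D3(BJ)/def2-SVP for energies, geometries and harmonic frequencies alike, an ideal gas at 298.15 K and 1 atm; in this class one molecule passes through the saddle point, and barriers count from the reactant at its lowest located minimum. To the electronic barrier are added the changes in zero-point energy and thermal enthalpy and the entropy term, which is minus the temperature times the change in entropy. A barrier of 6.3 kcal/mol in free energy stands beside this step's electronic barrier of 4.5 kcal/mol: the correction is +1.8 kcal/mol. Four in five corrections among 192 counted steps of this class fall between +1.0 kcal/mol and +2.4 kcal/mol; the median is +1.6 kcal/mol; the step told here lies inside that range. A margin of 0.8 kcal/mol around the electronic barrier plus 1.6 kcal/mol took in at least four in five of these steps: keep it for a further step. Checked on this step itself: 6.1 kcal/mol from the rule, 6.3 kcal/mol from the calculation, a distance of 0.2 kcal/mol, inside the margin.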